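I start with the drawing and nothing else. Here is the pentafluorophenyl member as a whole: `c1ccc([C:6]#[N+:3][S-:7])cc1.Fc1c(F)c(F)c([CH:8]=[CH2:2])c(F)c1F>>Fc1c(F)c(F)c([C@H:8]2[S:7][N:3]=[C:6](c3ccccc3)[CH2:2]2)c(F)c1F`. On one side stands `[S-:7][N+:3]#[C:6]c1ccccc1`, the same molecule in all five members. A phenyl group sits on C6, C6 is bonded to N3, and N3 is bonded to S7. S7 carries the formal negative charge, N3 the formal positive one. On the other side stands an alkene. Its two carbons are C8 and C2. C2 is a methylene end with no group on it. C8 carries the group that varies.

Now the bonds, one at a time. C6-C2 forms. S7-C8 forms. C2-C8 drops to a single bond. All five members share these changes. The product has a five-membered ring of one sulfur, one nitrogen and three carbons. In that drawn ring, C6 and N3 share a double bond, and S7 sits between N3 and C8.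

Next, what differs. The varied group stands directly on C8, the atom that meets S7. The phenyl group on C6 and the methylene end at C2 stay the same throughout. I sort the five by the atom bonded to C8. The isopropoxy member, `[CH2:2]=[CH:8]OC(C)C`, is the one case with oxygen there. The other four have carbon there. In the dimethylcarbamoyl member, `[CH2:2]=[CH:8]C(=O)N(C)C`, that carbon is a carbonyl carbon that also bears the nitrogen with its two methyl groups. In the cyclobutyl member, `[CH2:2]=[CH:8]C1CCC1`, it belongs to a saturated four-membered ring. In the 3-thienyl member, `[CH2:2]=[CH:8]c1ccsc1`, it belongs to a five-membered ring with a sulfur in it. In the pentafluorophenyl member, `[CH2:2]=[CH:8]c1c(F)c(F)c(F)c(F)c1F`, it belongs to a six-membered ring with fluorine on each of the five remaining ring carbons. That makes three groups: one with oxygen on C8, one with a carbonyl carbon, three with a ring carbon.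

Does this sorting line up with the barriers? How high is each climb? I need energies now. Here the level is ωB97M-V/def2-TZVP//B3LYP-D3(BJ)/def2-SVP in the gas phase, energies are told in electronic energy and a barrier is measured from the separated molecules, save where something else is named.

Which member has the smallest climb? The lowest barrier in electronic energy above the separated molecules at ωB97M-V/def2-TZVP//B3LYP-D3(BJ)/def2-SVP in the gas phase in the series is 4.7 kcal/mol, for the dimethylcarbamoyl member. I set two of the ring groups side by side: the barrier in electronic energy above the separated molecules at ωB97M-V/def2-TZVP//B3LYP-D3(BJ)/def2-SVP in the gas phase for the cyclobutyl member, 8.1 kcal/mol, is higher than that for the pentafluorophenyl member, 6.5 kcal/mol. The remaining pair comes next: the barrier in electronic energy above the separated molecules at ωB97M-V/def2-TZVP//B3LYP-D3(BJ)/def2-SVP in the gas phase for the 3-thienyl member, 8.9 kcal/mol, is higher than that for the isopropoxy member, 7.8 kcal/mol. The five span a range of 4.2 kcal/mol between the lowest and the highest value of the barrier in electronic energy above the separated molecules at ωB97M-V/def2-TZVP//B3LYP-D3(BJ)/def2-SVP in the gas phase in the series.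

I have all five values. Now I look for what travels with them, one quantity at a time. Does the reaction energy change from member to member along with the barrier? In rising order of the reaction energy in electronic energy between the separate, relaxed molecules of the two sides at ωB97M-V/def2-TZVP//B3LYP-D3(BJ)/def2-SVP in the gas phase: the cyclobutyl member, -53.9 kcal/mol, and the dimethylcarbamoyl member, -53.7 kcal/mol, about the same; the isopropoxy member, -50.9 kcal/mol, and the pentafluorophenyl member, -50.9 kcal/mol, and the 3-thienyl member, -50.4 kcal/mol, about the same.

Next question: how far have the new bonds come at the saddle point? I need the scale for that. The bond orders are of Wiberg's kind, in the IAO basis, at B3LYP-D3(BJ)/def2-SVP. Where on the path does the saddle point stand? The transition state is early in all five members. I take the oxygen case. C6-C2 has covered 30% of the way to its product bond order at the transition state of the isopropoxy member, and S7-C8 has covered 18% of the way to its product bond order. Then the carbonyl case. C6-C2 has covered 29% of the way to its product bond order at the transition state of the dimethylcarbamoyl member, and S7-C8 has covered 21% of the way to its product bond order.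

Now the lengths. The optimised structure of the oxygen case has C6-C2 at 2.22 Å at the transition state of the isopropoxy member. The bond to C8 I want for all five. In rising order of the length of S7-C8 at the transition state: the cyclobutyl member, 2.82 Å, and the dimethylcarbamoyl member, 2.83 Å, and the pentafluorophenyl member, 2.85 Å, about the same; the 3-thienyl member, 2.89 Å; the isopropoxy member, 3.00 Å.

Does the S7-C8 distance at the transition state go along with the barrier?

Among the five members, in four of the five pairs that differ in both, the lower barrier in electronic energy above the separated molecules at ωB97M-V/def2-TZVP//B3LYP-D3(BJ)/def2-SVP in the gas phase goes with the shorter S7-C8 distance at the transition state, in the other one with the longer; in three further pairs the barrier differs though that distance does not.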